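`C[C:5](=[O:4])[SiH2:6]c1ccccc1Cl`

A methyl group, an oxygen and a silyl group all sit on one carbon, C5, in this scheme: `C[C:5](=[O:4])[SiH2:6]c1ccccc1Cl>>C[C:5][O:4][SiH2:6]c1ccccc1Cl`. As drawn, from left to right, this step is a 1,2-shift of silicon from carbon to oxygen in an acylsilane.

In the reactant, C5 is the carbonyl carbon. It has three neighbours and carries no hydrogen: the methyl carbon, O4 through a double bond, and Si6 through a single bond. O4 is bonded to C5 alone. Si6 has four single bonds, to C5, to two hydrogens and to one carbon of a benzene ring. That ring has six carbons, and a chlorine stands on the ring carbon next to the one that holds the silicon, which places it ortho to the silyl group. The methyl group, the two hydrogens on silicon and the chlorinated ring stay bonded where they are on both sides of the arrow. No atom carries a formal charge on either side, and both sides hold the same atoms, with no partner coming in and nothing leaving.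

The reacting atoms are C5, O4 and Si6. The Si6-C5 bond breaks. A new Si6-O4 bond forms. The C5-O4 double bond drops to a single bond. What is new in the product, `C[C:5][O:4][SiH2:6]c1ccccc1Cl`, is the oxygen bridge between carbon and silicon. C5 now bears two bonds, one to the methyl carbon and one to O4, and has no third neighbour. O4 now bears two single bonds, to C5 and to Si6. Si6 again holds four single bonds, now with O4 in the place of C5.

Both barriers count from the reactant at its lowest located minimum, at B3LYP-D3(BJ)/def2-SVP in the gas phase, with geometries and harmonic frequencies of that level; in this class one molecule passes through the saddle point. Added here is the change in zero-point energy, the energy that a molecule's vibrations keep even at absolute zero. The barrier goes from 38.0 kcal/mol in electronic energy to 36.9 kcal/mol with zero-point energy: by -1.1 kcal/mol. 81 reactions counted for the class: a median correction of -0.7 kcal/mol, four in five between -1.1 kcal/mol and -0.4 kcal/mol. Taking 0.7 kcal/mol off the electronic barrier of each of these reactions gave the one with zero-point energy to within 0.4 kcal/mol in at least four cases in five: the margin to keep. What the median correction gives here, 37.3 kcal/mol, misses the computed 36.9 kcal/mol by 0.4 kcal/mol: inside the margin. With the geometries unchanged, a better level, ωB97M-V/def2-TZVP, gives this step an electronic barrier of 30.5 kcal/mol.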